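A: Start from the drawn structures. The hydrogen member is `C[c:3]1o[c:4](N)[cH:1][cH:9]1`, the amino member `C[c:3]1o[c:4](N)[cH:1][c:9]1N`. Both are five-membered rings with one oxygen. C3 bears a methyl group, C4 an amino group, and the ring oxygen sits between C3 and C4.

B: And what has to happen?

A: C4-C3 forms, which gives a ring of three atoms with the oxygen and a ring of four carbons beside it, as in `C[C@@:3]12O[C@:4]1(N)[CH:1]=[CH:9]2`.

B: Where does the varied group sit?

A: On C9. That atom takes no part in the new bond, but it is bonded directly to C3.

B: What would one expect from that alone?

A: The forecaster reasoned that a second amino group would leave the planar ring with a smaller stabilization to give up. It thought that the two nitrogen groups would disturb each other electronically in the reactant. It also expected the amino group on C9 to be more at ease once it stands on a localized double bond. The forecaster judged each of these effects to be small, and it expected them to point the same way. The amino member should then cross more easily, though the forecaster thought that the gap would stay small.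

B: Then the energies. Which convention?

A: For the whole discussion, what follows is electronic energy at ωB97M-V/def2-TZVP on geometries from B3LYP-D3(BJ)/def2-SVP in the gas phase wherever nothing else is named, with each barrier counted from the minimum at the reactant end of the path. The calculation gives the difference directly: the barrier in electronic energy above the minimum at the reactant end of the path at ωB97M-V/def2-TZVP//B3LYP-D3(BJ)/def2-SVP in the gas phase of the amino member lies 13.9 kcal/mol below that of the hydrogen member.

B: And the forecast?

A: On the direction, the blind forecast that the amino member would have the lower barrier holds: the barrier in electronic energy above the minimum at the reactant end of the path at ωB97M-V/def2-TZVP//B3LYP-D3(BJ)/def2-SVP in the gas phase for the amino member, 75.6 kcal/mol, is lower than that for the hydrogen member, 89.5 kcal/mol. On the size of the gap, the blind forecast of 3.0 kcal/mol for the gap by which the amino member would lie below the other, both barriers taken in electronic energy above the minimum at the reactant end of the path at ωB97M-V/def2-TZVP//B3LYP-D3(BJ)/def2-SVP in the gas phase, came out 10.9 kcal/mol too small.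

B: Where do the two steps end?

A: According to the calculation, the reaction energy in electronic energy between the minima at the two ends of the path at ωB97M-V/def2-TZVP//B3LYP-D3(BJ)/def2-SVP in the gas phase for the amino member, 56.0 kcal/mol, is lower than that for the hydrogen member, 65.4 kcal/mol.

B: Now the transition states. What do the terms mean?

A: Here by bond order is meant the Wiberg bond order in the IAO basis, by charge the IAO charge, at B3LYP-D3(BJ)/def2-SVP. On the position along the path, the transition state is early in both members.

B: What of the new bond and of C4?

A: The calculation finds that the two members are about the same in the share of its change in bond order that C4-C3 has made and the charge on C4, all at the transition state.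

B: The changed group is attached next to C3. What charge sits there?

A: The calculation finds that the charge on C3 at the transition state of the amino member, -0.05 e, is more negative than that at the transition state of the hydrogen member, 0.01 e.

B: Does the charge on C3 go along with the barrier here?

A: In this pair the lower barrier in electronic energy above the minimum at the reactant end of the path at ωB97M-V/def2-TZVP//B3LYP-D3(BJ)/def2-SVP in the gas phase goes with the more negative charge on C3 at the transition state.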